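How high is the barrier to the amide turn in these two compounds? Start with the drawings: here is case A, `c1(OC)ccc(cc1OC)-c1cn(c(c2c[c:6]([C:2]([N:4]3[CH2:3]CCC[CH2:5]3)=[O:1])sc12)=O)C`, and here is case B, `[C@@H]1(N=C(N)N)[C@@H]([C@H:8]([NH:11]C(=O)C)[C:7](=[O:12])[N:10]2[CH2:13]C[CH2:9]2)C[C@@H](C(O)=O)C1`. OrbMol v2 (a neural network potential) supplied coordinates and energies. Both drawings carry the same unit at the moving part: a carbonyl carbon bonded to a ring nitrogen, with that nitrogen also bonded to two ring methylene carbons. Each shows a turn about the carbon-nitrogen bond of a tertiary amide. The differences at that spot are plain to read. In case A, N4 belongs to a piperidine ring, and C2 is bonded to C6, a carbon of a thiophene ring fused to a pyridone. In case B, N10 belongs to an azetidine ring, and C7 is bonded to C8, a saturated carbon carrying N11 of an acetamide and a cyclopentane ring.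

Take the piperidine amide first. In the form it leaves C3 of case A stands on the side of O1, and in the form it reaches C5 does. Two torsions follow the swing from end to end. The dihedral angle O1-C2-N4-C5 of case A is about 150° in the form it leaves, 64° at the transition state and about 0° in the form it reaches, and the torsion O1-C2-N4-C3 of case A moves from about 0° through -65° at the transition state to about -150°. At the saddle point both groups on N4 of case A lean toward O1, one on each face of the carbonyl plane. Now look at the axis and the nitrogen. C2-N4 of case A reads 1.43 Å in the transition structure, against 1.36 Å in the form it leaves and 1.36 Å in the form it reaches, and the angle sum at N4 of case A reads about 340° in the transition state, against 355° in the form it leaves and 355° in the form it reaches. The carbonyl and its link to the thiophene ring deserve a glance too. C2-O1 of case A reads 1.21 Å at the saddle, against 1.22 Å in the form it leaves and 1.22 Å in the form it reaches, and C2-C6 of case A reads 1.47 Å at the transition state, against 1.49 Å in the form it leaves and 1.49 Å in the form it reaches. A turn about C6-C2 of case A comes with the motion. The potential aims to copy ωB97M-V with def2-TZVPD.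

The azetidine amide runs along the same lines. The side of O12 of case B is held by C13 in the form it leaves and by C9 in the form it reaches. Its torsions tell the same kind of story. The dihedral angle O12-C7-N10-C13 of case B moves from about -10° through 40° at the transition state to about 180°, and in the form it leaves the torsion angle O12-C7-N10-C9 of case B is about 180°, at the saddle point -62°, in the form it reaches about -10°. At the transition state both groups on N10 of case B lean toward O12, one on each face of the carbonyl plane. C7-N10 of case B goes from 1.33 Å in the form it leaves to 1.43 Å at the saddle point and to 1.34 Å in the form it reaches, and the angle sum at N10 of case B moves from 359° through about 320° at the saddle point to 359°. C7-O12 of case B moves from 1.23 Å through 1.21 Å at the saddle point to 1.23 Å, and the torsion N11-C8-C7-O12 of case B moves from about -45° through -4° at the saddle point to about -45°. C8-C7 of case B turns as well on the way. The scale is gas-phase electronic energy, from the starting minimum. The calculation shows a barrier of 12.8 kcal/mol for case A and an 18.3 kcal/mol barrier for case B. Each barrier comes from one starting conformer only. The end of case A lies at 0.4 kcal/mol against the start, which counts as level, and the end minus the start of case B is 0.0 kcal/mol, too little to call one the lower. C3 and C5 of case A are alike in the drawing, so any gap between the ends comes from the shape of the rest. Case B has the higher barrier, 5.5 kcal/mol above that of case A. Further out, case A carries a dimethoxyphenyl group on its pyridone ring, and case B carries a carboxylic acid and a guanidine on its cyclopentane ring. The molecules differ in more than the groups beside the axis. Keep these figures tied to the path drawn here. Each molecule has a single located transition state here, and more may exist.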